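In `O=[N+]([O-])/[CH:5]=[CH:9]/[CH:7]=[CH2:2].CCC(=O)/[CH:4]=[CH:6]/C>>CCC(=O)[C@H:4]1[C@H:5]([N+](=O)[O-])[CH:9]=[CH:7][CH2:2][C@@H:6]1C`, two bonds have to be made, C2-C6 and C5-C4, and each of them joins one molecule to the other. No drawn bond has to break outright. Three drawn double bonds have to give way: C2-C7, C9-C5 and C6-C4 each drop to a single bond. C7-C9, drawn single, rises to a double bond. C5 carries the nitro group, C4 the propanoyl group and C6 the methyl group, and the drawn product closes a six-membered carbon ring through C4, C5, C9, C7, C2 and C6. The step drawn here, read from left to right, is a Diels-Alder reaction.

What has to be known next? A saddle point has to exist between the two sides, and it has to be pinned to a level before any height means anything. The saddle point and the minima on both sides were optimised at B3LYP-D3(BJ)/def2-SVP, and every other level named below is a single point on those geometries. The saddle point is exo, with the propanoyl carbonyl group s-cis to the C6-C4 double bond, and its reacting atoms form a ring of six atoms. How high does it stand, and how much of that number belongs to the level that reads it? For what comes next, here the level is B3LYP-D3(BJ)/def2-SVP in the gas phase, energies are told in electronic energy and a barrier is measured from the separated molecules, save where something else is named.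

The starting figure comes from the level of the structures themselves, and the calculation gives a barrier of 8.6 kcal/mol in electronic energy above the separated molecules at B3LYP-D3(BJ)/def2-SVP in the gas phase. A sceptic asks next what a different functional makes of the same geometries, and the reply is a barrier of 7.0 kcal/mol in electronic energy above the separated molecules at PBE0-D3(BJ)/def2-SVP//B3LYP-D3(BJ)/def2-SVP in the gas phase. A different functional with a different basis set is the remaining test, and here the answer is a barrier of 15.4 kcal/mol in electronic energy above the separated molecules at ωB97X-D/6-311+G(d,p)//B3LYP-D3(BJ)/def2-SVP in the gas phase.

The other end of the path deserves the same questioning: what separates the two sides overall? The level of the structures assigns a -44.5 kcal/mol reaction energy in electronic energy between the separate, relaxed molecules of the two sides at B3LYP-D3(BJ)/def2-SVP in the gas phase. The second level assigns a -54.3 kcal/mol reaction energy in electronic energy between the separate, relaxed molecules of the two sides at PBE0-D3(BJ)/def2-SVP//B3LYP-D3(BJ)/def2-SVP in the gas phase. The third assigns a -47.5 kcal/mol reaction energy in electronic energy between the separate, relaxed molecules of the two sides at ωB97X-D/6-311+G(d,p)//B3LYP-D3(BJ)/def2-SVP in the gas phase.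

One question remains for the saddle point: how many kilocalories lie between each single point and the starting figure? Taking the levels in the order used so far, from B3LYP-D3(BJ)/def2-SVP to PBE0-D3(BJ)/def2-SVP//B3LYP-D3(BJ)/def2-SVP the barrier, counted from the separated molecules, falls by 1.6 kcal/mol; both barriers are in electronic energy in the gas phase. For the remaining level, from B3LYP-D3(BJ)/def2-SVP to ωB97X-D/6-311+G(d,p)//B3LYP-D3(BJ)/def2-SVP the barrier, counted from the separated molecules, rises by 6.8 kcal/mol; both barriers are in electronic energy in the gas phase.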